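`COC[C:1](=[O:5])[SiH2:8]C`

All right, let us start from what is on the board. C1 is a carbonyl carbon. It carries O5 as its carbonyl oxygen, a methoxymethyl group on one side and a silicon, Si8, on the other. Si8 holds two hydrogens and a methyl group, and O5 has no neighbour besides C1.

We write the step as drawn: `COC[C:1](=[O:5])[SiH2:8]C>>COC[C:1][O:5][SiH2:8]C`.

As drawn, from left to right, this step is a 1,2-shift of silicon from carbon to oxygen in an acylsilane.

Reading the two sides against each other, we see that Si8-O5 forms and Si8-C1 breaks, while C1-O5 drops to a single bond. On the right of the arrow, C1 has two neighbours left: the methylene of the methoxymethyl group and O5. O5 now stands between C1 and Si8.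

What would one predict from the drawing alone? The forecaster reasoned that silicon binds oxygen much more strongly than carbon. It reasoned that the lost carbonyl pi bond and the new carbene centre would cost more than that gain. It thought that the oxygen lone pair would feed the empty carbene orbital and repay part of the price. The product should therefore lie above the acylsilane. The forecaster pictured silicon bridging C1 and O5 at the saddle point. The barrier was expected to come from the reaction energy plus the extra cost of that bridge, which silicon should bear readily.

Now we go to the saddle point itself.

The setting, unless another is named: electronic energy, ωB97M-V/def2-TZVP//B3LYP-D3(BJ)/def2-SVP, the gas phase, with a barrier measured from the reactant at its lowest located minimum.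

Moving the silicon across costs a barrier of 32.2 kcal/mol in electronic energy above the reactant at its lowest located minimum at ωB97M-V/def2-TZVP//B3LYP-D3(BJ)/def2-SVP in the gas phase.

The blind forecast of 33.0 kcal/mol for the barrier in electronic energy above the reactant at its lowest located minimum at ωB97M-V/def2-TZVP//B3LYP-D3(BJ)/def2-SVP in the gas phase came out 0.8 kcal/mol too high, which counts as a hit.

We take that bare electronic value as our start and go through the kinds of energy one at a time. With zero-point energy in, we have a barrier of 31.4 kcal/mol in electronic energy with zero-point energy above the reactant at its lowest located minimum at ωB97M-V/def2-TZVP//B3LYP-D3(BJ)/def2-SVP in the gas phase.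

The enthalpy of activation is the heat content of the saddle point minus that of the reactant, with zero-point and thermal vibrational energy counted in. For enthalpy we write a barrier of 30.9 kcal/mol in enthalpy above the reactant at its lowest located minimum at ωB97M-V/def2-TZVP//B3LYP-D3(BJ)/def2-SVP in the gas phase.

The harmonic treatment of free energy brings a barrier of 32.4 kcal/mol in free energy (harmonic, 1 atm) above the reactant at its lowest located minimum at ωB97M-V/def2-TZVP//B3LYP-D3(BJ)/def2-SVP in the gas phase. Its molar standard state brings a barrier of 32.4 kcal/mol in free energy (harmonic, 1 M) above the reactant at its lowest located minimum at ωB97M-V/def2-TZVP//B3LYP-D3(BJ)/def2-SVP in the gas phase.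

Treating the low modes after Grimme, we arrive at a barrier of 32.0 kcal/mol in free energy (low modes after Grimme, 1 atm) above the reactant at its lowest located minimum at ωB97M-V/def2-TZVP//B3LYP-D3(BJ)/def2-SVP in the gas phase. The molar standard state there gives a barrier of 32.0 kcal/mol in free energy (low modes after Grimme, 1 M) above the reactant at its lowest located minimum at ωB97M-V/def2-TZVP//B3LYP-D3(BJ)/def2-SVP in the gas phase.

That leaves the place where the step leads.

The step has a reaction energy that comes to 27.5 kcal/mol in electronic energy between the reactant and the product, each at its lowest located minimum at ωB97M-V/def2-TZVP//B3LYP-D3(BJ)/def2-SVP in the gas phase.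

The blind forecast of 21.0 kcal/mol for the reaction energy in electronic energy between the reactant and the product, each at its lowest located minimum at ωB97M-V/def2-TZVP//B3LYP-D3(BJ)/def2-SVP in the gas phase came out 6.5 kcal/mol too low.

The path has a reaction energy that comes to 25.8 kcal/mol in electronic energy between the minima at the two ends of the path at ωB97M-V/def2-TZVP//B3LYP-D3(BJ)/def2-SVP in the gas phase.

It also has a reaction energy that comes to 32.8 kcal/mol in electronic energy between the minima at the two ends of the path at B3LYP-D3(BJ)/def2-SVP in the gas phase.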